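`C[C:3](=O)[O:8]/[C:1](C)=[CH:6]\[C:5](C)=[N:7]\c1ccco1`

A: One group changes, the one on N7: `C[C:3](=O)[O:8]/[C:1](C)=[CH:6]\[C:5](C)=[N:7]\c1ccco1` bears a 2-furyl ring there, and `CC(=O)O/C(C)=C\C(C)=N\C(F)(F)F` bears a trifluoromethyl group.

B: What does N7 do in the reaction?

A: It receives the carbonyl carbon C3, which passes over from O8. N7-C3 forms and O8-C3 breaks. Along the chain, C1-O8 rises to a double bond, C1-C6 drops to a single bond, C5-C6 rises to a double bond and N7-C5 drops to a single bond. The changed group therefore sits directly on an atom that gains a bond.

B: Then two questions. How high is the barrier with each group, and what does each transition state look like at the bonds that change?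

A: The barrier comes from the calculation, and a convention goes with it: the level is ωB97M-V/def2-TZVP//B3LYP-D3(BJ)/def2-SVP in the gas phase and the energies are given in electronic energy, unless something else is named; a barrier is counted from the reactant at its lowest located minimum. With that in place, going from the trifluoromethyl member to the 2-furyl member lowers the barrier in electronic energy above the reactant at its lowest located minimum at ωB97M-V/def2-TZVP//B3LYP-D3(BJ)/def2-SVP in the gas phase by 6.6 kcal/mol, from 16.0 kcal/mol to 9.4 kcal/mol.

B: Now the transition states. The changed group stands on N7. Start with N7-C3, the new bond at that atom. How long is it in each member, and what charge sits on C3?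

A: On the charges used here, bond orders are Wiberg bond orders in the IAO basis and charges are IAO charges, at B3LYP-D3(BJ)/def2-SVP. The two members are about the same in the N7-C3 distance and the charge on C3, all at the transition state.

B: And N7 itself, the atom that carries the group?

A: On that atom, the charge on N7 at the transition state of the 2-furyl member, -0.21 e, is more positive than that at the transition state of the trifluoromethyl member, -0.30 e.

B: Then the bond that breaks. How long is O8-C3 in each member?

A: The optimised structures answer that: O8-C3 at the transition state of the 2-furyl member, 1.58 Å, is shorter than that bond at the transition state of the trifluoromethyl member, 1.74 Å.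

B: And the charge on O8, the oxygen that gives up C3?

A: For that atom, the charge on O8 at the transition state of the 2-furyl member, -0.36 e, is more positive than that at the transition state of the trifluoromethyl member, -0.39 e.

B: Where on the path does each transition state stand?

A: Along the path, the transition state is central in both members.

B: And where does the step end?

A: At the product end, the reaction energy in electronic energy between the separate, relaxed molecules of the two sides at ωB97M-V/def2-TZVP//B3LYP-D3(BJ)/def2-SVP in the gas phase for the 2-furyl member, -7.9 kcal/mol, is lower than that for the trifluoromethyl member, -1.6 kcal/mol.

B: Does the O8-C3 distance at the transition state go along with the barrier in this pair?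

A: In this pair the lower barrier in electronic energy above the reactant at its lowest located minimum at ωB97M-V/def2-TZVP//B3LYP-D3(BJ)/def2-SVP in the gas phase goes with the shorter O8-C3 distance at the transition state.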